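`C[C@H:3]1[CH:1]=[C:6](c2ccc(Br)cc2)[CH2:4][C:7]1=[O:2]`

Study notes, ring ketone losing its carbonyl. Start with the drawing. The ketone has a five-membered ring. C7 is the carbonyl carbon, double-bonded to O2, with C3 and C4 as its ring neighbours. C3 carries a methyl group and one hydrogen, and C4 is a methylene. C1 and C6 share the ring double bond, with the bromophenyl group on C6. The step as drawn: `C[C@H:3]1[CH:1]=[C:6](c2ccc(Br)cc2)[CH2:4][C:7]1=[O:2]>>C/[CH:3]=[CH:1]\[C:6](c1ccc(Br)cc1)=[CH2:4].[C-:7]#[O+:2]`.

As drawn, from left to right, this step is a cheletropic loss of carbon monoxide from a cyclic ketone to a diene.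

So C3-C7 and C4-C7 break, C3-C1 and C6-C4 each rise to a double bond, C7-O2 rises to a triple bond, and C1-C6 drops to a single bond.

The forecaster pictured both bonds to C7 breaking in one concerted motion. It reasoned that two carbon-carbon bonds must stretch before the diene conjugation and the carbon monoxide bond pay back the cost. The forecaster argued that the methyl and bromoaryl groups would help a little by stabilising radical-like character at the diene termini. It expected a barrier a bit below that of the unsubstituted parent. The forecaster judged that the bonds lost and the bonds gained would roughly balance, and it expected the fragmentation to stay uphill in electronic energy.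

Now the energies: the level is ωB97M-V/def2-TZVP//B3LYP-D3(BJ)/def2-SVP in the gas phase and the energies are given in electronic energy, unless something else is named; a barrier is counted from the reactant at its lowest located minimum. For the saddle point, the calculation arrives at a 60.2 kcal/mol barrier in electronic energy above the reactant at its lowest located minimum at ωB97M-V/def2-TZVP//B3LYP-D3(BJ)/def2-SVP in the gas phase.

The blind forecast of 50.0 kcal/mol for the barrier in electronic energy above the reactant at its lowest located minimum at ωB97M-V/def2-TZVP//B3LYP-D3(BJ)/def2-SVP in the gas phase was 10.2 kcal/mol too low.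

Then the whole step. Between the two sides, the computed result is a reaction energy in electronic energy between the separate, relaxed molecules of the two sides at ωB97M-V/def2-TZVP//B3LYP-D3(BJ)/def2-SVP in the gas phase that comes to 27.1 kcal/mol.

The blind forecast of 9.0 kcal/mol for the reaction energy in electronic energy between the separate, relaxed molecules of the two sides at ωB97M-V/def2-TZVP//B3LYP-D3(BJ)/def2-SVP in the gas phase was 18.1 kcal/mol too low.

Back to the barrier. With the saddle point and the minima on both sides kept as optimised at B3LYP-D3(BJ)/def2-SVP, the barrier in electronic energy above the reactant at its lowest located minimum in the gas phase comes to 58.0 kcal/mol at B3LYP-D3(BJ)/def2-SVP, 55.9 kcal/mol at B3LYP-D3(BJ)/6-31G(d), 66.6 kcal/mol at ωB97X-D/def2-SVP and 60.2 kcal/mol at ωB97M-V/def2-TZVP.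

Shifts next, for my own reference. Set against B3LYP-D3(BJ)/def2-SVP, B3LYP-D3(BJ)/6-31G(d)//B3LYP-D3(BJ)/def2-SVP lowers the barrier, counted from the reactant at its lowest located minimum, by 2.1 kcal/mol, both in electronic energy in the gas phase. On the same footing, set against B3LYP-D3(BJ)/def2-SVP, ωB97X-D/def2-SVP//B3LYP-D3(BJ)/def2-SVP raises the barrier, counted from the reactant at its lowest located minimum, by 8.6 kcal/mol, both in electronic energy in the gas phase.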